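In `C[C:8]#[N+:1][O-:6].CO[C@@H](C)[CH:2]=[O:3]>>CO[C@@H](C)[C@@H:2]1[O:6][N:1]=[C:8](C)[O:3]1` I have to make two bonds: C8-O3 and O6-C2. Nothing is drawn as breaking outright. The step drawn here, read from left to right, is a 1,3-dipolar cycloaddition of a nitrile oxide to a carbonyl group. Partner A is `C[C:8]#[N+:1][O-:6]`, which bears N1, O6 and C8, and partner B is `CO[C@@H](C)[CH:2]=[O:3]`, which bears C2 and O3.

I read the pairing off the labels. Each atom of the carbonyl group goes to a different end of partner A: O3 goes to C8, and C2 goes to O6. C8-N1 is drawn triple on the left and double on the right. O3-C2 drops to a single bond. The formal charges on N1 and O6 are gone in the product.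

Now the neighbours. C8 carries a methyl group and keeps it. C2 carries a hydrogen and a stereocentre, and that stereocentre bears a methoxy group and a methyl group. C2 itself becomes a stereocentre in the product. The new ring has five atoms: C2, O6, N1, C8 and O3.

Three things are open. How far have the two new bonds come at the saddle point? Which partner hands over electrons? What does the step cost?

I take the geometry first. The optimised saddle point has C8-O3 at 1.99 Å and O6-C2 at 2.08 Å at the transition state. The product has a C8-O3 distance of 1.36 Å at the product end of the path and an O6-C2 distance of 1.43 Å.

Distances alone leave the progress open, so I turn to bond orders. The bond orders are of Wiberg's kind, in the IAO basis and the charges are IAO charges, at B3LYP-D3(BJ)/def2-SVP. The bond order of C8-O3 at the transition state, 0.29, and that of O6-C2, 0.32, are about the same. On average the two forming bonds stand at 31% of their change in bond order at the transition state. The transition state is early. The path has a single stage, with a synchronicity of 0.89 at the transition state.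

What about the bonds that lose order? The saddle point has a C8-N1 bond order of 2.17 at the transition state, an O3-C2 bond order of 1.56 and an N1-O6 bond order of 1.30.

Next, the electrons. Which way do they go? Partner A has given up 0.10 e of charge at the transition state, and partner B has taken up 0.10 e of charge at the transition state. I check the frontier orbitals of the separate molecules as well. The gap from the HOMO of partner B to the LUMO of partner A at B3LYP-D3(BJ)/def2-SVP, 7.6 eV, is larger than the gap from the HOMO of partner A to the LUMO of partner B at B3LYP-D3(BJ)/def2-SVP, 5.8 eV.

Now the height. Energies are given in free energy (low modes after Grimme, 1 M) at ωB97M-V/def2-TZVP//B3LYP-D3(BJ)/def2-SVP in the gas phase, unless something else is named, and a barrier is counted from the separated molecules. The calculation gives a barrier in free energy (low modes after Grimme, 1 M) above the separated molecules at ωB97M-V/def2-TZVP//B3LYP-D3(BJ)/def2-SVP in the gas phase that comes to 21.1 kcal/mol.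

What goes into that climb? I switch to electronic energy for this one question. The 24.3 kcal/mol of electronic energy to distort partner A, the 6.2 kcal/mol of electronic energy to distort partner B and the electronic interaction energy of -22.7 kcal/mol between them add up to the barrier of 7.8 kcal/mol in electronic energy above the separated molecules at B3LYP-D3(BJ)/def2-SVP in the gas phase. Which partner pays for the bending? The electronic distortion energy of partner B at B3LYP-D3(BJ)/def2-SVP in the gas phase, 6.2 kcal/mol, is smaller than that of partner A, 24.3 kcal/mol.

Where does the step end? The two sides are separated by a reaction energy of -27.7 kcal/mol in free energy (low modes after Grimme, 1 M) between the separate, relaxed molecules of the two sides at ωB97M-V/def2-TZVP//B3LYP-D3(BJ)/def2-SVP in the gas phase.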